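Two bonds have to break in `O=C(C(F)(F)F)[C:2]1=[CH:6][C@H:4]2CC[C@@H:1]1[C:3]2=[O:7]>>[O+:7]#[C-:3].O=C(C(F)(F)F)[C:2]1=[CH:1]CC[CH:4]=[CH:6]1`, C4-C3 and C1-C3, which are the two links that hold the carbonyl carbon C3 to the rest of the reactant, and no bond has to form between atoms that were apart. As drawn, the reactant joins C1 and C4 by three links: C3 alone, a pair of methylene carbons, and the pair C2 and C6. C1 and C4 each bear one hydrogen. C6 bears one hydrogen as well and shares the drawn ring double bond with C2. C2, the neighbour of C1, carries a ketone carbonyl group whose other substituent is a trifluoromethyl group. C3 departs with O7 as carbon monoxide: C3-O7 rises to a triple bond, drawn with a negative formal charge on C3 and a positive one on O7. At the carbons left behind, C2-C1 rises to a double bond, C4-C6 rises to a double bond and C6-C2 drops to a single bond, which gives C1 and C4 each a double bond in place of the link to C3. The carbon ring of the remaining product has six members.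

For this reaction's class there is a card (a summary in numbers, counted over reactions of one class), made from 53 reactions that we computed ourselves; as drawn, each is a cheletropic loss of carbon monoxide from a cyclic ketone to a diene; all of them start from a norborn-2-en-7-one with hydrogen or a methoxy, methoxycarbonyl, methyl, phenyl or trifluoromethyl group on a double-bond carbon of the ring; their size: 14 to 20 non-hydrogen atoms in all. From member to member of the card the group on the other double-bond carbon changes. At ωB97M-V/def2-TZVP//B3LYP-D3(BJ)/def2-SVP in the gas phase, all energies are electronic; a barrier counts from the minimum at the reactant end of the path. From 36.0 kcal/mol to 39.9 kcal/mol run the middle eight tenths of the card's barriers; the median of all is 37.9 kcal/mol. For a member left out, the estimate by the others' median lies 1.2 kcal/mol from its calculated barrier on the mean; it comes within two kcal/mol for 81% of the members. For this reaction, left out of the count, the card says 37.9 kcal/mol. For this reaction the calculation gives a barrier of 36.0 kcal/mol. That lies at the lower edge of the span of the card's middle eight tenths, within 0.1 kcal/mol of that end. The estimate stands 1.9 kcal/mol too high, which is larger than the 1.2 kcal/mol that the card errs by on the mean. The card tells the two breaking bonds by their length: in each of its reactions the shorter one and the longer one; at the saddle point, the shorter breaking bond (C1-C3 here) spans 2.03 Å to 2.10 Å over the card's middle eight tenths, is estimated at 2.07 Å and calculated at 1.86 Å; the longer breaking bond (C4-C3 here) spans 2.11 Å to 2.23 Å over the card's middle eight tenths, is estimated at 2.14 Å and calculated at 2.51 Å.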